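In `O=c1o[cH:6][cH:2][cH:7][cH:8]1.COC(=O)[C:9](Cl)=[CH2:1]>>COC(=O)[C@:9]1(Cl)[C@H:6]2OC(=O)[C@H:8]([CH:7]=[CH:2]2)[CH2:1]1`, the bonds to be made are C8-C1 and C6-C9, and no bond is broken. The step drawn here, read from left to right, is a Diels-Alder reaction of a 2-pyrone with an alkene. The diene is the pyrone `O=c1[cH:8][cH:7][cH:2][cH:6]o1`, a six-membered ring of a carbonyl carbon, a ring oxygen and the four carbons C6, C2, C7 and C8. Written with localised bonds, it has double bonds at C2-C6 and C8-C7, with C7-C2 single between them. C6, with one hydrogen, is bonded to the ring oxygen; C8, also with one hydrogen, is bonded to the carbonyl carbon. The alkene `[CH2:1]=[C:9](Cl)C(=O)OC` has its double bond at C1-C9: C1 is a methylene end, and C9 carries a chlorine atom and a methyl ester group. On the product side, C1-C9, C2-C6 and C8-C7 each drop to a single bond, and C7-C2 rises to a double bond. The product `COC(=O)[C@@:9]1(Cl)[CH2:1][C@H:8]2[CH:7]=[CH:2][C@@H:6]1OC2=O` is a bicyclic lactone with C6 and C8 as bridgeheads. Three two-atom bridges link them: the ring oxygen with the carbonyl carbon, C2 with C7, and C9 with C1. C9 now bears the chlorine atom, the ester group, C1 and C6. By reaction energy is meant the difference between the separate, relaxed molecules of the two sides; one set of geometries, optimised at B3LYP-D3(BJ)/def2-SVP, serves both levels; the comparison is of electronic energies in the gas phase. This step's reaction energy is -25.7 kcal/mol at M06-2X/def2-TZVP and -30.0 kcal/mol at ωB97M-V/def2-TZVP: a shift of -4.3 kcal/mol. Over 317 counted steps of this class, the same change of level shifts the reaction energy by -4.1 kcal/mol in the median, by -4.7 kcal/mol to -3.5 kcal/mol in eight of ten; this step, one of those counted, lies inside that span. As to a further step of the class, the reaction energy at ωB97M-V/def2-TZVP is estimated as the one at M06-2X/def2-TZVP less 4.1 kcal/mol; the margin is 0.6 kcal/mol, as far as that span reaches from the median; such a margin covers the move from one level to the other and says nothing of the error left at the second. Worked on this step, -25.7 kcal/mol less 4.1 kcal/mol makes -29.8 kcal/mol; at ωB97M-V/def2-TZVP the calculation gives -30.0 kcal/mol; 0.2 kcal/mol apart, inside the margin.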